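`Fc1c(F)c(F)c([C:3]#[N+:4][S-:9])c(F)c1F.C[C:8]#[C:7]Br>>C[c:8]1[s:9][n:4][c:3](-c2c(F)c(F)c(F)c(F)c2F)[c:7]1Br`

`Fc1c(F)c(F)c([C:3]#[N+:4][S-:9])c(F)c1F.CS[C:7]#[C:8]C>>CS[c:7]1[c:3](-c2c(F)c(F)c(F)c(F)c2F)[n:4][s:9][c:8]1C`

The two reactions shown share their class: either one, taken from left to right as drawn, is a 1,3-dipolar cycloaddition of a nitrile sulfide to an alkyne.

The bromo member and the methylthio member differ in a single group: the bromine atom on C7 of the bromo member is replaced in the methylthio member by a methylthio group, attached through its sulfur atom. On the left-hand side of each reaction stand two molecules. One is common to both reactions: a pentafluorophenyl ring on C3, with C3 triply bonded to N4 and N4 bonded to S9, drawn with a formal positive charge on N4 and a formal negative charge on S9. The other is an alkyne, C7 triply bonded to C8, with a methyl group on C8 and the varied group on C7. On the right-hand side stands one molecule, with a five-membered ring of C3, N4, S9, C8 and C7. Two bonds are new there: C3-C7 forms and S9-C8 forms. No connection between two atoms is lost, and the two formal charges are gone. C3-N4 and C7-C8, triple bonds on the left-hand side, are double bonds when the ring is drawn with localised bonds. The varied group sits on C7, an atom whose bonds change, on both sides: on the left-hand side on the alkyne carbon that bonds to C3, on the right-hand side on the ring carbon between C3 and C8.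

One definition serves both members: right-hand side less left-hand side, taken between the separate, relaxed molecules of the two sides; which member has the lower, that is the more negative, reaction energy is said only for differences above 1.0 kcal/mol; the reaction energies compared are electronic ones, from the single level B3LYP-D3(BJ)/def2-SVP; reactants and products keep their gas-phase structures, and the solvent model is applied to these in a single-point calculation.

For the reaction energy in the gas phase the calculation returns -83.5 kcal/mol for the bromo member and -80.2 kcal/mol for the methylthio member: the bromo member is lower in reaction energy by 3.3 kcal/mol.

The reaction energies in a conductor-like polarizable continuum model of toluene are -82.7 kcal/mol (the bromo member) and -79.1 kcal/mol (the methylthio member), so that the bromo member lies 3.6 kcal/mol lower.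

The methylthio member's reaction energy less the bromo member's equals the energy of an exchange on paper, in which the methylthio member's reaction runs forwards and the bromo member's backwards.

As the medium changes, the bromo member's reaction energy shifts by +0.8 kcal/mol, the methylthio member's by +1.1 kcal/mol; with its sign, the difference is +3.3 kcal/mol before and +3.6 kcal/mol after the change, 0.3 kcal/mol apart.

The count for this class covers 363 pairs built from 281 reactions: by size, reaction energies shift by 1.8 kcal/mol in the median and differences change by 0.2 kcal/mol; eight in ten differences change by no more than 0.6 kcal/mol; a lower member is named in the gas phase in 186 pairs; in the conductor-like model of toluene that member stays lower in 176, gives way in none, and the call is too close in 10; this pair was itself counted.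

If a further pair from the class is to be judged, the difference in the gas phase is kept as the estimate in the conductor-like model of toluene, with 0.6 kcal/mol either way covering eight cases out of ten; of the 186 ranked pairs the ranking survives in 176; the 0.2 kcal/mol of a difference compares with 1.8 kcal/mol for a reaction energy on its own: at least double; agreement between the two settings is counted; the accuracy of the continuum model is a separate matter.

This pair's own difference changes by 0.3 kcal/mol between the two settings, within the rule's 0.6 kcal/mol; in the gas phase as in the conductor-like model of toluene, the lower reaction energy belongs to the bromo member.

How often such an estimate holds was counted on some computed cases of the class; for further cases it may hold less often.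

With the geometries unchanged, a better level, ωB97M-V/def2-TZVP, gives gas-phase reaction energies of -93.4 kcal/mol for the bromo member and -88.9 kcal/mol for the methylthio member.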